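How high is the barrier for `N#C[C:7]#[N+:2][O-:4].CC[C:1](C=O)=[CH2:8]>>CC[C@@:1]1(C=O)[C:7](C#N)=[N:2][O:4][CH2:8]1`, and which bonds change on the way?

Two bonds have to be made: C7-C1 and O4-C8. No bond has to break outright, but two give up order as drawn: C7-N2 drops to a double bond, and C1-C8 drops to a single bond.

You can read all of this off the two partners. Start with `N#C[C:7]#[N+:2][O-:4]`. A cyano group stands on C7, C7 is triple-bonded to N2, and N2 is joined to O4. N2 bears a formal positive charge and O4 a formal negative charge. The chain C7, N2, O4 therefore has two open ends, C7 and O4.

Now take `[CH2:8]=[C:1](C=O)CC`. Here C1 carries an ethyl group and a formyl group, and it is double-bonded to the methylene end C8. So this partner offers two carbon ends, C1 and C8.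

Pair the ends: C7 joins C1, and O4 joins C8. Walk round the new connections and you go from C1 to C7, on to N2 and O4, then to C8 and back to C1, so a ring closes. The product is `CC[C@:1]1(C=O)[CH2:8][O:4][N:2]=[C:7]1C#N`, and its ring has five members. Both formal charges are gone, N2 and O4 being neutral as drawn. C7 keeps its cyano group and is now double-bonded to N2. C1 has four carbon neighbours: the ethyl group, the formyl group, C7 and C8. It is a stereocentre, drawn with one configuration. C8 is now a ring methylene between C1 and O4.

At the transition state the reacting atoms form a ring of five atoms, and the calculation describes the formyl group as s-cis to the reacting C1-C8 double bond. What remains is the height of that saddle point.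

No structure was relaxed in a solvent: each number there rests on single points at the gas-phase geometries and is set against the gas phase; energies are electronic, at B3LYP-D3(BJ)/def2-SVP, the barrier counted from the complex of the two partners; 0.5 kcal/mol or less counts as about the same. In the calculation the step has a barrier of 15.2 kcal/mol in the gas phase. For acetonitrile, the conductor-like model lowers the barrier by 0.8 kcal/mol; SMD lowers it by 0.9 kcal/mol. For toluene, the conductor-like model lowers the barrier by 0.4 kcal/mol; SMD raises it by 0.1 kcal/mol: both count as about the same as in the gas phase. In the conductor-like model the barrier comes out about the same in acetonitrile and in toluene: 0.4 kcal/mol apart. By charge is meant the IAO charge. The labelled atoms are C7, N2 and O4 on one partner and C1 and C8 on the other; at them C7-C1 and O4-C8 form, C7-N2 drops to a double bond and C1-C8 drops to a single bond. At the transition state the labelled atoms bear 0.19 e less charge, signs aside, than at the reactant end of the path. Take 100 steps computed alike whose labelled atoms bear over 0.10 e less charge, signs aside, at the transition state: acetonitrile in the conductor-like model lowers the barrier in 31 of them, leaves it about the same in 36 and raises it in 33; this step is among the 31 with the lower barrier; in SMD acetonitrile lowers this step's barrier.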